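Which bonds change when acetic acid meets this carbodiimide, and how high is the barrier of the step?

Start with what is drawn: `COCN=[C:2]=[N:3]COC.C[C:4](=[O:8])[OH:5]>>COC/N=[C:2](/[NH:3]COC)[O:8][C:4](C)=[O:5]`. C2 carries two double bonds, one to N3 and one to an unlabelled nitrogen, and each of these nitrogens bears a methoxymethyl group. In the acid, C4 carries a methyl group, the carbonyl oxygen O8 and the hydroxyl oxygen O5, and O5 holds H5.

The step drawn here, read from left to right, is an addition of a carboxylic acid to a carbodiimide over a ring of six, giving the O-acylisourea.

H5 passes from O5 to N3: O5-H5 breaks and N3-H5 forms. O8 attaches to C2, and C2-O8 is a new bond. As drawn, N3-C2 drops to a single bond. At the acid's carbon the two oxygens exchange roles: O8-C4 drops to a single bond, and C4-O5 rises to a double bond. In the product, C2 is bonded to three heteroatoms: the unlabelled nitrogen, N3 and O8. N3 now bears the former H5 beside its methoxymethyl group, and O8 links C2 to an acetyl group.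

Every barrier here is an electronic energy at B3LYP-D3(BJ)/def2-SVP; the structures are the gas-phase ones throughout, and a solvent model is laid on them in single-point calculations; a barrier is counted from the separated molecules. From the gas phase to a conductor-like polarizable continuum model of acetonitrile this step's barrier goes from 2.8 kcal/mol to 6.1 kcal/mol: the change of medium shifts the barrier by +3.3 kcal/mol. Taking the 31 counted steps of the class together, a median shift of +4.1 kcal/mol is found, and a span of +2.8 kcal/mol to +4.7 kcal/mol for eight of ten; this step belongs to those counted and lies within that span. With a further step of the class in view, to get the barrier in the conductor-like model of acetonitrile, add 4.1 kcal/mol to the one in the gas phase; the margin that goes with the estimate is 1.3 kcal/mol, the farthest that the span runs from its median; the margin speaks of the shift alone and leaves open whether the continuum model is right. Worked through for this step, 2.8 kcal/mol plus 4.1 kcal/mol equals 6.9 kcal/mol; computed in the conductor-like model of acetonitrile, the barrier is 6.1 kcal/mol; the gap, 0.8 kcal/mol, lies inside the margin; with nothing added the gap would be 3.3 kcal/mol. This step's gas-phase barrier is better taken from ωB97M-V/def2-TZVP, which on the same geometries gives 8.9 kcal/mol.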